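Let's begin at the reactant end of the path, before any bond has started to change. Here is the step as drawn: `CO[C:8](=O)[C@@:4]1(C)[CH:2]=[CH:5][C:6](c2ccccc2Cl)=[CH:7]1>>CO[C:8](=O)[C@@H:2]1[C:4](C)=[CH:7][C:6](c2ccccc2Cl)=[CH:5]1`. What do you have in hand at that end? Look at the reactant, `CO[C:8](=O)[C@@:4]1(C)[CH:2]=[CH:5][C:6](c2ccccc2Cl)=[CH:7]1`. It holds a five-membered carbon ring, and you can walk round it by its labels: C4, C2, C5, C6, C7, and back to C4. Where are the double bonds? One joins C2 and C5, the other joins C6 and C7. C4 is the one ring atom with four single bonds, and it carries two groups outside the ring: a methyl group and an ester group, a methyl ester whose carbonyl carbon is C8. C6 carries a phenyl ring with a chlorine at the ortho position. C2, C5 and C7 each carry one hydrogen. Now go to the other end of the path and look at the product, `CO[C:8](=O)[C@H:2]1[CH:5]=[C:6](c2ccccc2Cl)[CH:7]=[C:4]1C`. The five ring atoms are the same, and the ester group stands on C2.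

As drawn, from left to right, this step is a [1,5]-sigmatropic shift of an acyl group around a cyclopentadiene ring.

What changes, bond by bond? One bond forms and one breaks: C8-C2 forms, and C8-C4 breaks. So the ester group moves from C4 to its ring neighbour C2, and it takes both of its oxygens along unchanged. What about the ring bonds? C4-C7 rises to a double bond, and so does C5-C6. C2-C5 drops to a single bond, and so does C6-C7. Which groups stay where they were? The methyl group stays on C4, which ends up with that methyl group, a double bond to C7 and a single bond to C2. The hydrogen stays on C2, which now carries the ester group as well. The chlorophenyl ring stays on C6, and C6 is joined to C5 and C7. Count along the ring and you find C6 two bonds from C2 and two bonds from C4. The neighbours C5 and C7 each still carry their hydrogen. How far have C8-C2 and C8-C4 come at the saddle point?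

Counted from the minimum at the reactant end of the path, the energies are electronic, at B3LYP-D3(BJ)/def2-SVP in the gas phase; how far a bond has come is measured by the share made of its change in Wiberg bond order from end to end of the path. 27.8 kcal/mol is the barrier, -4.2 kcal/mol the reaction energy. At the saddle point C8-C2 measures 1.89 Å (bond order 0.42) and C8-C4 measures 1.90 Å (bond order 0.43). At the saddle point the two forming and breaking bonds have come 49% of their way on the mean; its class, 184 steps computed alike, has a median of 49%, with eight of ten from 48% to 52%: this step lies at that median. Of these steps the half with a reaction energy of -2.7 kcal/mol or under has its saddle points at a median of 49%, the other half at 50%: within a point of each other: in this class the two halves do not part; this step is of the half with the lower reaction energies. Three classes, computed alike and ordered by their median reaction energies, each with that median and, behind it, the median of how far the bonds have come at its saddle points: 376 steps of the kind a retro-Diels-Alder loss of dinitrogen from the bicyclic adduct of an azine and an alkene: -35.3 kcal/mol, 39%; 30 steps of the kind a gas-phase four-centre addition of a single alcohol molecule across the carbonyl group of a ketene: -10.6 kcal/mol, 49%; this step's own class, 184 steps: -2.7 kcal/mol, 49%. Eight of ten or more of the steps of this step's class keep within 3 points of its median; allow for as much on a next step of the class.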